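`C=C/[CH:4]=[N+:8](/C)[O-:3].FC[C:6]#[CH:1]>>C=C[C@@H:4]1[N:8](C)[O:3][CH:1]=[C:6]1CF`

`C/[N+:8]([O-:3])=[CH:4]/C1CC1.FC[C:6]#[CH:1]>>C[N:8]1[O:3][CH:1]=[C:6](CF)[C@@H:4]1C1CC1`

As drawn, from left to right, either reaction is a 1,3-dipolar cycloaddition of a nitrone to an alkyne.

The single change between the two structures is the group on C4 of the nitrone: a vinyl group in the vinyl member, a cyclopropyl group in the cyclopropyl member. Everything else in the drawings is common to both. In the nitrone, C4 bears one hydrogen and is doubly bonded to N8; N8 carries a methyl group and a formal positive charge and is singly bonded to O3, which carries a formal negative charge. The partner is a terminal alkyne: C1 bears a hydrogen, and C6 bears a fluoromethyl group. In both reactions two bonds form, C4-C6 and O3-C1, and no bond breaks as drawn. C4-N8 drops to a single bond, and C6-C1 goes from a triple to a double bond. The changed group thus sits directly on an atom that gains a bond. Each product is a neutral five-membered ring running O3, C1, C6, C4, N8 and back to O3. In that ring, N8 keeps its methyl group, C6 its fluoromethyl group, and C4 its hydrogen and the vinyl or cyclopropyl group of its member.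

Every barrier below is computed at B3LYP-D3(BJ)/def2-SVP in the gas phase; either member's barrier starts from the separated molecules; both kinds of energy rest on the geometries computed at B3LYP-D3(BJ)/def2-SVP, and the harmonic frequencies are computed there too; a gap is called only where it is larger than 1.0 kcal/mol; the zero-point-corrected energy is the electronic energy plus the zero-point energy of the harmonic vibrations. For the vinyl member the barrier in electronic energy is 6.9 kcal/mol, for the cyclopropyl member it is 3.8 kcal/mol; the cyclopropyl member's is the lower by 3.1 kcal/mol. The vinyl member comes to a barrier of 8.0 kcal/mol in the zero-point-corrected energy, the cyclopropyl member to one of 5.2 kcal/mol, a gap of 2.8 kcal/mol with the cyclopropyl member as the lower. The barriers move by +1.1 kcal/mol for the vinyl member and by +1.4 kcal/mol for the cyclopropyl member between electronic energy and the zero-point-corrected energy; the gap, the cyclopropyl member's barrier less the vinyl member's, goes from -3.1 kcal/mol to -2.8 kcal/mol: a move of 0.3 kcal/mol. Over 266 counted pairs, made of 274 reactions of this class, barriers move by 1.2 kcal/mol in the median, gaps by 0.1 kcal/mol, each taken without its sign; in eight of ten pairs the gap moves by 0.3 kcal/mol at most; counted over the 183 pairs whose gap is called in electronic energy: the same order in the zero-point-corrected energy in 178, the other order in none, too close to call in 5; this pair is one of those counted. Where a further pair of the class comes in, the gap in electronic energy carries over to the zero-point-corrected energy as it is, within 0.3 kcal/mol in eight cases of ten; the barriers themselves move at least twice as far: 1.2 kcal/mol in the median against 0.1 kcal/mol; what is counted is what the change of the kind of energy does to a pair's gap, not the error of the harmonic treatment. This pair's gap moves by 0.3 kcal/mol, within the allowance of 0.3 kcal/mol; the order of the two holds, with the cyclopropyl member the lower in electronic energy as in the zero-point-corrected energy.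

How often such an estimate holds was counted on some computed cases of the class; for further cases it may hold less often.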